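Left side, the nitrone `C=CC[N+:7](=[CH2:6])[O-:9]`: N7 carries an allyl group, a double bond to the methylene carbon C6, and O9, which is bonded to nothing else. As drawn, N7 bears a formal plus and O9 a formal minus. The other reactant, the unsaturated aldehyde `C[C:4](C=O)=[CH2:3]`, has a carbon-carbon double bond with two distinct ends: C3 is a plain methylene end, and C4 carries a methyl group and a formyl group. Note for later: C6 and C3 are both methylene carbons, each with two hydrogens and nothing else.

What can join to what? The chain C6, N7, O9 has two terminal atoms, C6 and O9, and the alkene offers C3 and C4. Linking end to end closes a ring from three atoms plus two, and two pairings are possible. The one drawn here is C6 to C3 and O9 to C4, which joins the two methylene carbons and puts O9 on the carbon carrying the methyl and formyl groups.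

Now the right side, `C=CC[N:7]1[CH2:6][CH2:3][C@:4](C)(C=O)[O:9]1`: a five-membered ring runs N7, C6, C3, C4, O9 and back to N7. The allyl group stays on N7, and its double bond and the formyl group come through untouched. C4 is a stereocentre with the methyl group, the formyl group, O9 and C3 on it, and the drawn product has no formal charges. Two bonds form, no atom leaves and no hydrogen moves. The transition state of this step is endo, with the formyl group s-cis to the reacting C3-C4 double bond, and at this transition state the reacting atoms form a ring of five atoms.

Energies are electronic, at B3LYP-D3(BJ)/def2-SVP; the barrier is counted from the complex of the two partners; each number in a solvent rests on single points at the gas-phase geometries and is set against the gas phase; 0.5 kcal/mol or less counts as about the same. The calculation gives this step a barrier of 8.3 kcal/mol in the gas phase. The conductor-like model lowers the barrier by 0.4 kcal/mol in acetonitrile and lowers it by 0.2 kcal/mol in toluene: both count as about the same as in the gas phase. SMD lowers the barrier by 0.8 kcal/mol in acetonitrile and lowers it by 0.6 kcal/mol in toluene. Of the ring atoms in the drawn product, N7 carries the allyl group, C4 carries the methyl and formyl groups, and C3 and C6 carry hydrogens alone. Which of the two continuum models is used, the conductor-like one or SMD, moves the barrier by no more than 0.5 kcal/mol for either solvent. Charges are IAO charges. The labelled atoms are C6, N7 and O9 of the nitrone and C3 and C4 of the aldehyde's alkene unit, and at them C6-C3 and O9-C4 form and C6-N7 and C3-C4 each drop to a single bond. Signs aside, the labelled atoms bear 0.23 e less charge at the transition state than at the reactant end of the path. In every 100 steps computed alike whose labelled atoms bear over 0.10 e less charge, signs aside, at the transition state, acetonitrile in the conductor-like model lowers the barrier in 31, raises it in 33 and leaves it about the same in 36: this step belongs to the 36 with about the same barrier; in SMD acetonitrile lowers this step's barrier.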